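`N/[CH:2]=[CH:3]\[C:1](N)(O)[OH:6]`

Question: which bonds change in the step below, what stands at its reacting atoms, and what barrier does the step have? The ring of atoms in which the bonds change has four members at the saddle point, C1, C2, C3 and O6, in the step `N/[CH:2]=[CH:3]\[C:1](N)(O)[OH:6]>>N[CH:2]1[CH:3]([OH:6])[C:1]1(N)O`. The class of this step gathers steps that start from one molecule, drawn from a public data set and recomputed at one level, in each of which, as here, a carbon-carbon bond forms, a carbon-oxygen bond forms, a carbon-oxygen bond breaks and a carbon-carbon double bond becomes a single bond. Of a structure only the changing bonds, and which of them have an atom in common, decide on membership; 10 non-hydrogen atoms is the largest member's size. The reactant is a single open chain of three carbon atoms. C2 stands at one end of the chain: it bears an amino group and one hydrogen, and a double bond joins it to C3. C3 bears one hydrogen and is singly bonded to C1. C1 stands at the other end and carries no hydrogen; it bears an amino group and two hydroxyl groups, and O6 is the oxygen of one of those hydroxyl groups. C1-C2 forms, between the two ends of the chain. C3-O6 forms and C1-O6 breaks. C3-C2 drops to a single bond. The product holds a new three-membered carbon ring of C1, C2 and C3; in it C3 bears the hydroxyl group of O6 and one hydrogen, C2 an amino group and one hydrogen, and C1 an amino group and one hydroxyl group. Both barriers count from the minimum at the reactant end of the path, at B3LYP-D3(BJ)/def2-SVP in the gas phase, with geometries and harmonic frequencies of that level; in this class one molecule passes through the saddle point. A barrier with zero-point energy is the electronic barrier plus the change in the energy that vibrations retain at absolute zero. For this step the calculation gives 57.4 kcal/mol in electronic energy and 55.2 kcal/mol with zero-point energy: its correction is -2.2 kcal/mol. 120 steps counted for the class: a median correction of -2.5 kcal/mol, four in five between -3.4 kcal/mol and -1.7 kcal/mol; this step's correction lies inside that range. With 2.5 kcal/mol taken off, the electronic barrier met the barrier with zero-point energy within 0.9 kcal/mol in at least four of five counted steps; the same serves for a further step of the class. Here: 57.4 kcal/mol less 2.5 kcal/mol leaves 54.9 kcal/mol, against 55.2 kcal/mol computed: 0.3 kcal/mol apart, inside the margin.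

How often such an estimate holds was counted on some computed cases of the class; for further cases it may hold less often.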